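`CC(C)O[C:4]1=[CH:7][C:1](=O)[C@@H:6]1C>>CC(C)O/[C:4]([CH:7]=[C:1]=O)=[CH:6]\C`

`C[C@@H:6]1[C:1](=O)[CH:7]=[C:4]1c1cccnc1>>C/[CH:6]=[C:4](\c1cccnc1)[CH:7]=[C:1]=O`

Each of the two reactions drawn here, read from left to right, is an electrocyclic ring opening of a cyclobutenone to a vinylketene.

The two structures differ at one position: C4 bears an isopropoxy group, attached through its oxygen atom, in the isopropoxy member, and a pyridine ring, attached through its ring carbon at position three, in the 3-pyridyl member. The remaining atoms are common to both. Each reactant is a four-membered ring of carbon atoms. C1 is the ketone carbon and is bonded to C6 and C7. C6 is a stereocentre that carries a methyl group and one hydrogen. C7 carries one hydrogen and is joined to C4 by the ring double bond.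

In both reactions one bond breaks, C1-C6, and the ring opens. In the same step, C1-C7 rises to a double bond, C4-C6 rises to a double bond, and C7-C4 drops to a single bond. The changed group thus sits on an atom that is neither end of the breaking bond: C4 is bonded directly to C6, one end of that bond, and takes part in both C4-C6 and C7-C4. Each product is an open chain, a vinylketene. Its C1 is doubly bonded to both C7 and the oxygen atom, and its C6 still carries the methyl group.

One set of geometries, from the gas phase, serves both media; the kind of energy and the level stay the same throughout: electronic energy, at B3LYP-D3(BJ)/def2-SVP; no lower barrier is named where the two lie within 1.0 kcal/mol; either member's barrier starts from the reactant at its lowest located minimum.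

For the isopropoxy member the barrier in the gas phase is 23.4 kcal/mol, for the 3-pyridyl member it is 25.0 kcal/mol, a gap of 1.6 kcal/mol with the isopropoxy member as the lower.

In a conductor-like polarizable continuum model of toluene the calculation gives 24.7 kcal/mol for the isopropoxy member and 26.1 kcal/mol for the 3-pyridyl member, a gap of 1.4 kcal/mol with the isopropoxy member as the lower.

Going from the gas phase to the conductor-like model of toluene, the barrier of the isopropoxy member moves by +1.3 kcal/mol, that of the 3-pyridyl member by +1.1 kcal/mol; the gap, the 3-pyridyl member's barrier less the isopropoxy member's, goes from +1.6 kcal/mol to +1.4 kcal/mol: a move of 0.2 kcal/mol.

Over 350 counted pairs, made of 307 reactions of this class, a barrier's move has a median size of 0.8 kcal/mol, a gap's move one of 0.2 kcal/mol, and eight of ten gaps move by no more than 0.4 kcal/mol; of the 237 pairs whose gap is called in the gas phase, the order is kept in the conductor-like model of toluene by 224, turned round by none and too close to call for 13; this pair is one of those counted.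

Should a further pair of this class come up, take the gap in the gas phase as the estimate of the gap in the conductor-like model of toluene, usually to within 0.4 kcal/mol; the barriers themselves move at least twice as far: 0.8 kcal/mol in the median against 0.2 kcal/mol; what is counted is how the change of medium carries through a pair, not the error of the continuum model.

This pair's own move of the gap, 0.2 kcal/mol, lies within the 0.4 kcal/mol of eight in ten; the order of the two holds, with the isopropoxy member the lower in the gas phase as in the conductor-like model of toluene.

How often such an estimate holds was counted on some computed cases of the class; for further cases it may hold less often.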